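A: In `C[C@H](c1ccc(F)cc1)[CH:9]=[O+:4][BH-:2](C)C>>C[C@H](c1ccc(F)cc1)[CH2:9][O:4][B:2](C)C`, the bond to make is H2-C9 and the bond to break is B2-H2.

B: What else changes as drawn?

A: C9-O4 drops to a single bond. B2-O4 is drawn single on both sides.

B: What surrounds those atoms in the reactant?

A: B2 has four neighbours: two methyl groups, H2 and O4. It carries a formal negative charge. O4 carries a formal positive charge and is joined to B2 and, by a double bond, to C9.

B: And C9?

A: C9 has three neighbours: O4, its own hydrogen and the carbon of the stereocentre. That stereocentre bears a methyl group, a hydrogen and a six-membered aromatic ring with fluorine in the para position, and none of its bonds changes in this step.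

B: Where does H2 go, then?

A: From B2 to C9. Both of those atoms are bonded to O4, so H2 passes between two atoms that share one neighbour.

B: What does the product look like at each of these atoms?

A: C9 has four neighbours, and the former H2 now stands on it beside its own hydrogen. B2 has three neighbours: the two methyl groups and O4. O4 has two single bonds, and neither O4 nor B2 carries a formal charge.

B: Does the molecule come apart anywhere on the way?

A: Nowhere in the drawn reaction. O4 is bonded to B2 and to C9 on both sides, so one molecule goes in and one comes out.

B: How high is the barrier for that passage of H2?

A: No structure was relaxed in a solvent: each number there rests on single points at the gas-phase geometries and is set against the gas phase; energies are electronic, at B3LYP-D3(BJ)/def2-SVP, the barrier counted from the minimum at the reactant end of the path; 0.5 kcal/mol or less counts as about the same.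

B: The reactant end of that path has H2 on B2.

A: The calculation finds a barrier of 11.5 kcal/mol in the gas phase.

B: With the conductor-like model, acetonitrile raises the barrier by 1.3 kcal/mol; toluene raises it by 0.7 kcal/mol.

A: The product end of the path has the former H2 on C9.

B: With SMD, acetonitrile raises the barrier by 1.8 kcal/mol; toluene raises it by 0.8 kcal/mol.

A: For each solvent the two continuum models, the conductor-like one and SMD, give barriers within 0.5 kcal/mol of each other.

B: Charges are IAO charges.

A: The named atoms as drawn are H2, the hydrogen on boron, along with B2, O4 and C9, the boron, oxygen and carbon of the chain that links them; H2-C9 forms, B2-H2 breaks, C9-O4 drops to a single bond, and B2-O4 is drawn single on both sides.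

B: Signs aside, the named atoms bear 0.21 e more charge at the transition state than at the reactant end of the path.

A: Take 100 steps computed alike whose named atoms bear over 0.10 e more charge, signs aside, at the transition state: acetonitrile in the conductor-like model lowers the barrier in 62 of them, leaves it about the same in 21 and raises it in 17; this step is among the 17 with the higher barrier; in SMD acetonitrile raises this step's barrier.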